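In the reaction as drawn, `N#C[C:8]#[N+:5][O-:7].CN(C)/[CH:3]=[CH:4]/C=O>>CN(C)[C@@H:3]1[O:7][N:5]=[C:8](C#N)[C@H:4]1C=O`, a cyano group sits on C8 of the nitrile oxide, a dimethylamino group on C3 of the alkene and a formyl group on C4. As drawn, from left to right, this step is a 1,3-dipolar cycloaddition of a nitrile oxide to an alkene. The nitrile oxide is an unbranched chain of five heavy atoms: the cyano nitrogen and carbon, then C8, N5 and O7. C8 carries no hydrogen and is triply bonded to N5; N5 bears a formal positive charge and O7, at the end of the chain, a formal negative charge. The alkene is an open chain in which the double bond C4-C3 stands between the two substituents: C3 holds the nitrogen of the dimethylamino group and one hydrogen, and C4 holds the formyl carbon and one hydrogen. Two bonds form in the same step: C8-C4 links the cyano-bearing carbon to the formyl-bearing carbon, and O7-C3 links the terminal oxygen to the carbon with the dimethylamino group. C4-C3 drops to a single bond, and C8-N5, triple as drawn in the reactant, is a double bond as drawn in the product. At the saddle point the reacting atoms C8, C4, C3, O7 and N5 form a ring of five atoms, with the formyl group s-cis to the reacting double bond C4-C3. New in the product is a five-membered ring without formal charges, in which O7 and N5 are neighbours. C3 now bears O7 beside the dimethylamino group, C4 bears C8 beside the formyl group, and C8 keeps the cyano group. Electronic energies in the gas phase, barriers from the separated molecules; both levels on geometries from B3LYP-D3(BJ)/def2-SVP. At M06-2X/def2-TZVP this step's barrier is 11.5 kcal/mol, at ωB97M-V/def2-TZVP 8.9 kcal/mol: a move by -2.6 kcal/mol. For that change the class's median is -3.1 kcal/mol over 1,453 steps computed alike; eight of ten lie between -3.7 kcal/mol and -2.2 kcal/mol; this step lies inside that span. For a next step of this class computed alike: add the class's median to the barrier at M06-2X/def2-TZVP and allow for 0.9 kcal/mol: so near the sum came to the barrier at ωB97M-V/def2-TZVP in eight of ten or more of these steps. This step's own sum, 8.4 kcal/mol, misses its barrier at ωB97M-V/def2-TZVP by 0.5 kcal/mol: within the allowance.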